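Question: which bonds change in this step, and what barrier does it have? In `C=[C:4]=[C:3]([C-:8]=[NH2+:1])[C:2](=C)N>>C=[C:4]=[C:3]=[C:8]([C:2](=C)N)[NH2:1]`, C3 is an end carbon of an allene unit, double-bonded to C4, and it carries two further groups: C8 with its nitrogen N1, and the aminovinyl group through C2. This step is classed by the bonds that change in it: a carbon-carbon bond forms, a carbon-carbon bond breaks, a carbon-carbon single bond becomes a double bond and a carbon-nitrogen double bond becomes a single bond; the other members are steps that start from one molecule, taken from a public data set and computed anew, that share this pattern. For the class it counts which bonds change and which of them share an atom, nothing else in the molecule; no member has more than 9 non-hydrogen atoms.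

The reactant is an open chain. C8 carries the formal negative charge and bears no hydrogen; it is double-bonded to N1, which carries the formal positive charge and two hydrogens. C2 bears an amino group and a double bond to a methylene end, and C4 carries a methylene end of its own. C8 and C2 share the neighbour C3 and have no bond to each other. In the step, C2 changes its partner: C2-C3 breaks and C8-C2 forms as a new bond. At the saddle point, three of the five labelled atoms, C2, C3 and C8, form a ring, with N1 and C4 outside it. C8-N1 drops to a single bond, and C8-C3 rises to a double bond. The product carries no formal charges: its new feature is a chain of three cumulated double bonds running from the methylene end through C4 and C3 to C8, and C8 now bears the amino group of N1 and the aminovinyl group through C2.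

Measured from the minimum at the reactant end of the path, the two barriers share one level, B3LYP-D3(BJ)/def2-SVP in the gas phase, which also gave geometries and harmonic frequencies; in this class one molecule passes through the saddle point. The energy that vibrations keep at absolute zero, the zero-point energy, differs between starting point and saddle point: that difference is added to the electronic barrier. This step's barrier: 34.9 kcal/mol in electronic energy, 32.6 kcal/mol with zero-point energy; the correction is -2.3 kcal/mol. Over 114 counted steps of the class: a median correction of -1.7 kcal/mol, -2.2 kcal/mol to -1.3 kcal/mol for four in five; this step's correction lies under that range. With only the electronic barrier of a further step in hand: take off 1.7 kcal/mol, keep 0.5 kcal/mol as margin; at least four of five counted steps lay inside. Tried on this step: 34.9 kcal/mol with 1.7 kcal/mol taken off comes to 33.2 kcal/mol; the calculation gives 32.6 kcal/mol: 0.6 kcal/mol off, outside the margin.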